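`Cl[C:5]#[N+:6][O-:7].C=CC(=O)[CH:1]=[CH2:4]`

Start with the bonds to be made, C5-C4 and O7-C1, and the two multiple bonds they draw on, C5-N6 and C4-C1, all labelled in `Cl[C:5]#[N+:6][O-:7].C=CC(=O)[CH:1]=[CH2:4]>>C=CC(=O)[C@H:1]1[O:7][N:6]=[C:5](Cl)[CH2:4]1`. As drawn, from left to right, this step is a 1,3-dipolar cycloaddition of a nitrile oxide to an alkene.

The nitrile oxide is `[O-:7][N+:6]#[C:5]Cl`. Chlorine sits on C5, C5 is triple-bonded to N6, and N6 carries O7. As drawn, N6 has the formal plus charge and O7 the formal minus charge. Apart from N6, chlorine is the one substituent on C5, and there is no hydrogen on that carbon.

The alkene partner is `C=CC(=O)[CH:1]=[CH2:4]`, divinyl ketone: a carbonyl carbon with a vinyl group on each side. The two vinyl groups are identical as drawn, and the labels pick out one of them. C1 is the alkene carbon bonded to the carbonyl carbon and has one hydrogen. C4 is the terminal methylene carbon of that vinyl group and has two. The carbonyl group and the other vinyl group carry no labels and appear unchanged on both sides of the arrow.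

The pairing of the ends is fixed by the drawing: C5 joins the terminal carbon C4, and O7 joins C1, the carbon next to the carbonyl group.

The product is `C=CC(=O)[C@@H:1]1[CH2:4][C:5](Cl)=[N:6][O:7]1`. Its new feature is a five-membered ring made of C1, O7, N6, C5 and C4, closed by the new bonds C5-C4 and O7-C1. In that ring C5-N6 is drawn as a double bond, and C4-C1 drops to a single bond. The formal charges are gone. C5 still bears chlorine, C4 is now a ring methylene, and C1 is a stereocentre bearing one hydrogen and the vinyl ketone side chain.

The geometries come from B3LYP-D3(BJ)/def2-SVP; the barriers, electronic energies in the gas phase, count from the complex of the two partners. Counted from the separated molecules this step's barrier at B3LYP-D3(BJ)/def2-SVP is 0.4 kcal/mol: the two first bind to a complex 6.5 kcal/mol below them, and it is from that complex that the climb to the saddle point starts; so the barriers here count from it. Keep basis-set superposition in mind: with a double-zeta basis, partners that sit close use each other's basis functions, so the complex and the saddle point both come out a few kcal/mol too low relative to the separated molecules. At B3LYP-D3(BJ)/def2-SVP this step's barrier is 6.9 kcal/mol, at ωB97M-V/def2-TZVP 10.2 kcal/mol: a move by +3.3 kcal/mol. The class's own record, 1,474 steps computed alike: a median move of +2.7 kcal/mol, eight of ten from +1.7 kcal/mol to +3.5 kcal/mol: this step lies inside that span. What to allow for on a next step of this class computed alike: 1.0 kcal/mol around the barrier at B3LYP-D3(BJ)/def2-SVP with the class's median added, as in eight of ten or more of these steps. On this step itself 6.9 kcal/mol with the median added gives 9.6 kcal/mol, 0.6 kcal/mol from the 10.2 kcal/mol at ωB97M-V/def2-TZVP: within that allowance; with nothing added the two barriers lie 3.3 kcal/mol apart; this step is itself among the 1,474 steps counted.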